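Student: In `COc1ccc([C:8]2=[CH:7][C:1](=[O:2])[C:9](=[O:4])[N:6]2C)cc1>>COc1ccc(/[C:8]([CH:7]=[C:1]=[O:2])=[N:6]\C)cc1.[C-:9]#[O+:4]`, which bonds have to change, and how high is the barrier?

Tutor: Start with what has to break: N6-C9 and C9-C1. Those two bonds tie C9 into the ring, and nothing new forms between atoms that were apart. Look at the reactant, `COc1ccc([C:8]2=[CH:7][C:1](=[O:2])[C:9](=[O:4])[N:6]2C)cc1`, as drawn. It is a five-membered ring of N6, C8, C7, C1 and C9. N6 carries a methyl group, C8 carries an aryl ring with a methoxy group in the para position, and C7 carries the one ring hydrogen. C8 and C7 share the ring's carbon-carbon double bond. C1 and C9 are neighbours, two carbonyl carbons, C1 with O2 and C9 with O4.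

Now take C9 out. With both ring bonds gone, C9 is attached to O4 alone, and that fragment leaves as carbon monoxide, `[C-:9]#[O+:4]`. C9-O4 rises to a triple bond, drawn with a formal negative charge on C9 and a formal positive charge on O4. That removal leaves two atoms short of a bond: N6, which now has the methyl group and C8 alone, and C1, which has O2 and C7 alone. The chain between them repairs both ends. N6-C8 rises to a double bond. C7-C8 drops to a single bond. C1-C7 rises to a double bond. Count the bonds around each atom and every one comes out right: C8 still has the aryl ring, N6 and C7; C7 still has its hydrogen; C1 is the middle carbon of a cumulated unit reaching from C7 to O2. C1-O2 is drawn double on both sides. The open chain is `C/[N:6]=[C:8](/[CH:7]=[C:1]=[O:2])c1ccc(OC)cc1`, an imine at N6 and C8, joined through C7 to a ketene at C7, C1 and O2. One cyclic molecule has become two molecules. What remains to ask is what the saddle point of this step costs.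

No structure was relaxed in a solvent: each number there rests on single points at the gas-phase geometries and is set against the gas phase; energies are electronic, at B3LYP-D3(BJ)/def2-SVP, the barrier counted from the minimum at the reactant end of the path; 0.5 kcal/mol or less counts as about the same. For this fragmentation the calculation finds a barrier of 46.0 kcal/mol in the gas phase. The conductor-like model raises the barrier by 5.6 kcal/mol in acetonitrile and raises it by 3.0 kcal/mol in toluene. SMD raises the barrier by 7.2 kcal/mol in acetonitrile and raises it by 4.8 kcal/mol in toluene. Between the conductor-like model and SMD the barrier differs most for toluene: by 1.8 kcal/mol, SMD's being the higher. The charges are IAO charges. The labelled atoms are the ring atoms N6, C8, C7, C1 and C9 and the carbonyl oxygens O2 and O4, and at them N6-C9 and C9-C1 break, N6-C8 and C1-C7 rise to double bonds, C7-C8 drops to a single bond and C9-O4 rises to a triple bond. Signs aside, the labelled atoms bear 0.12 e less charge at the transition state than at the reactant end of the path. Take 100 steps computed alike whose labelled atoms bear over 0.10 e less charge, signs aside, at the transition state: acetonitrile in the conductor-like model lowers the barrier in 31 of them, leaves it about the same in 35 and raises it in 34; this step is among the 34 with the higher barrier; in SMD acetonitrile raises this step's barrier.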